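Notes to self on the ester elimination `C[CH2:6][CH2:4][O:8][C:9](C)=[O:5]>>C[CH:6]=[CH2:4].C[C:9](=[O:8])[OH:5]`. Start with what the drawing shows. The reactant `C[CH2:6][CH2:4][O:8][C:9](C)=[O:5]` is a propyl chain hung on an acetate group. C4 is the methylene carbon attached to the alkoxy oxygen O8. C6 is its neighbour in the chain; it bears a methyl group and the hydrogen H6. O8 is bonded to the acyl carbon C9, which carries its own methyl group and the carbonyl oxygen O5. The products are `C=CC` and `CC(=O)O`.

Bookkeeping of the bonds. H6-O5 forms. H6-C6 breaks. C4-O8 breaks. C6-C4 rises to a double bond, O8-C9 rises to a double bond, and C9-O5 drops to a single bond. Counting round H6, C6, C4, O8, C9 and O5 gives a ring of six reacting atoms at the transition state.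

What would one expect with only the drawing in hand? The forecaster reasoned that the carbonyl oxygen is a weak base and that the hydrogen on C6 is only mildly acidic. It reasoned that the hydrogen transfer would therefore not run away from the carbon-oxygen cleavage, so the two events should be coupled. The forecaster judged bond making and bond breaking to be balanced, so the transition state should sit about midway. The forecaster expected a costly climb, since a strong carbon-oxygen bond would have to be given up against weak compensation. The forecaster pictured a single passage over one transition state, and it expected no intermediate on the way.

Conventions for everything below: energies are given in electronic energy at B3LYP-D3(BJ)/def2-SVP in the gas phase, unless something else is named, and a barrier is counted from the minimum at the reactant end of the path. Also, the charges are IAO charges and the bond orders are of Wiberg's kind, in the IAO basis.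

Now walk the path from the reactant end. The place to look is the top, where H6 sits between C6 and O5 and the alkoxy oxygen is letting go of C4. In the calculation, 58% into the stretch of the path in which the bonds change, the electronic energy at B3LYP-D3(BJ)/def2-SVP in the gas phase stands at 49.2 kcal/mol above the minimum at the reactant end of the path; H6-O5 is 1.31 Å long (bond order 0.36), H6-C6 is 1.32 Å long (0.46), C4-O8 is 2.00 Å long (0.37). For locating the top, the transition state comes at 58% of the stretch of the path in which the bonds change. On its position: the blind forecast that the transition state would be central holds: judged by how far the bond changes have come, the transition state is central.

How high is that point? The calculation gives a 49.2 kcal/mol barrier in electronic energy above the minimum at the reactant end of the path at B3LYP-D3(BJ)/def2-SVP in the gas phase. A single-point energy on the same geometry gives a 55.7 kcal/mol barrier in electronic energy above the minimum at the reactant end of the path at M06-2X/def2-TZVP//B3LYP-D3(BJ)/def2-SVP in the gas phase. On the height: the blind forecast of 46.0 kcal/mol for the barrier in electronic energy above the minimum at the reactant end of the path at B3LYP-D3(BJ)/def2-SVP in the gas phase came out 3.2 kcal/mol too low.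

Next question: where along the stretch does each of the three drawn bond changes reach its midpoint? For the carbon-oxygen bond, C4-O8 is half changed at 54% of the stretch of the path in which the bonds change. For the two bonds to hydrogen, H6-C6 is half changed at 57% of that stretch, and H6-O5 is half changed at 59% of that stretch. On the sequence: the blind forecast that the two bonds would change together along the path is left without a verdict here.

Then go on to the product end and check where H6 now stands and how C4 stands to O8. According to the calculation, 98% into the stretch of the path in which the bonds change, the electronic energy at B3LYP-D3(BJ)/def2-SVP in the gas phase stands at 29.5 kcal/mol above the minimum at the reactant end of the path; H6-O5 is 0.99 Å long (bond order 0.75), H6-C6 is 1.83 Å long (0.07), C4-O8 is 2.25 Å long (0.06).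

What is left is the overall form of the path. On that: the blind forecast that the path would run in one stage holds: along the path the bonds change in one stage.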